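The forecaster could see the drawn structures, the list of bonds that change, and the method to be used. It could see no energy, no distance and no optimised geometry. The starting material is `CC(N)(N)C(O)C(O)CO`, written with labels as `C[C:2](N)([NH2:9])[CH:5](O)[CH:1](O)[CH2:4]O`. C2 carries a methyl group and two amino groups, C5 and C1 each carry a hydroxyl group, and C4 is the terminal carbon with its own hydroxyl group. In the step the hydrogen H9 leaves N9 and goes to C4. That means N9-H9 breaks and C4-H9 forms. C2-C5 breaks and C1-C4 breaks as well. Three molecules come out: `[H]/[N:9]=[C:2](\C)N`, `O/[CH:1]=[CH:5]\O` and `[CH3:4]O`. The reacting atoms N9, H9, C4, C1, C5 and C2 form a ring of six atoms at the transition state.

The forecaster reasoned that the nitrogen lone pairs on C2 should support positive character growing there as the neighbouring carbon-carbon bond stretches. It thought the hydroxyl groups on C5 and C1 would help the new double bond between them, and that the hydroxyl group on C4 would make this carbon a fair place for the hydrogen to land. The forecaster concluded that these groups should bring the barrier below that of a plain hydrocarbon case, but that cutting two carbon-carbon bonds in one thermal step would still cost a good deal. On geometry, the forecaster argued that C2-C5 should be clearly stretched at the top, since the amidine carbon was thought to be the best supported fragment end. It pictured the hydrogen roughly midway between N9 and C4. The forecaster judged bond making and bond breaking to be in balance around the ring, so it expected a transition state near the middle of the path.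

Now the computed geometry, starting with the bond next to the amidine carbon. The optimised structures have C2-C5 measuring 1.56 Å at the reactant end of the path and C2-C5 measuring 2.14 Å at the transition state. The forecast of 2.20 Å for C2-C5 was 0.06 Å too long, which counts as a hit. The other carbon-carbon bond shows C1-C4 measuring 1.53 Å at the reactant end of the path and C1-C4 measuring 2.43 Å at the transition state. For the travelling hydrogen the saddle point has N9-H9 measuring 1.10 Å and C4-H9 measuring 1.68 Å. On that new bond to C4, the forecast of 1.45 Å for C4-H9 was 0.23 Å too short.

How far has each bond come? A word on definitions: the bond orders are of Wiberg's kind, in the IAO basis and the charges are IAO charges, at B3LYP-D3(BJ)/def2-SVP. By that count C2-C5 stands at 61% of its change in bond order at the transition state, and C1-C4 stands at 67% of its change in bond order. For the hydrogen transfer, N9-H9 stands at 26% of its change in bond order and C4-H9 stands at 24% of its change in bond order. Making and breaking are thus less in balance than the forecaster judged, with both carbon-carbon cleavages ahead of the formation of C4-H9. Over the whole ring, the four forming and breaking bonds have made 44% of their change in bond order on average. As to where the saddle point lies, the blind forecast that the transition state would be central holds: the saddle point is central.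

That leaves the energy. The convention is this: unless something else is named, an energy here is an electronic energy at M06-2X/def2-TZVP on geometries from B3LYP-D3(BJ)/def2-SVP in the gas phase, and a barrier is counted from the minimum at the reactant end of the path. The products lie at a 24.0 kcal/mol reaction energy in electronic energy between the minima at the two ends of the path at M06-2X/def2-TZVP//B3LYP-D3(BJ)/def2-SVP in the gas phase. The climb to the saddle point comes out as a barrier of 98.5 kcal/mol in electronic energy above the minimum at the reactant end of the path at M06-2X/def2-TZVP//B3LYP-D3(BJ)/def2-SVP in the gas phase. The blind forecast of 55.0 kcal/mol for the barrier in electronic energy above the minimum at the reactant end of the path at M06-2X/def2-TZVP//B3LYP-D3(BJ)/def2-SVP in the gas phase was 43.5 kcal/mol too low.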